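`C1CC1[N+:2](=[CH2:1])[O-:3].CO/[CH:4]=[CH:7]/C#N`

Two bonds have to be made, C1-C7 and O3-C4, in the reaction drawn as `C1CC1[N+:2](=[CH2:1])[O-:3].CO/[CH:4]=[CH:7]/C#N>>CO[C@@H:4]1[O:3][N:2](C2CC2)[CH2:1][C@H:7]1C#N`. As drawn, from left to right, this step is a 1,3-dipolar cycloaddition of a nitrone to an alkene. Take nothing here on trust, and read the drawing atom by atom. In the nitrone `[CH2:1]=[N+:2]([O-:3])C1CC1`, N2 carries the positive formal charge and O3 the negative one, a cyclopropyl ring hangs on N2, and C1 is the methylene end, double-bonded to N2. In the alkene `CO/[CH:4]=[CH:7]/C#N`, C4 bears the methoxy group, C7 bears the cyano group, and these two carbons share the double bond. C1-N2 drops to a single bond. C7-C4 drops to a single bond. In the product `CO[C@@H:4]1[O:3][N:2](C2CC2)[CH2:1][C@H:7]1C#N` the new ring holds five atoms: C4, O3, N2, C1 and C7. Check each atom in that ring: C1 is bound to N2 and C7, O3 is bound to N2 and C4, C4 still carries the methoxy group, C7 still carries the cyano group, and the cyclopropyl ring stays on N2. The path taken is the exo one, with the cyano group as the reference group.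

The drawing stops there, and the energies have to come from the calculation. The setting, unless another is named: electronic energy, B3LYP-D3(BJ)/def2-SVP, the gas phase, with a barrier measured from the complex of the two partners. Bond orders are Wiberg bond orders in the IAO basis.

Take C1 and C7, then O3 and C4: how many ångström separate each pair? At 3% of the stretch of the path in which the bonds change, the electronic energy at B3LYP-D3(BJ)/def2-SVP in the gas phase is 4.5 kcal/mol above the complex of the two partners, with C1-C7 at 2.83 Å (bond order 0.04), O3-C4 at 2.50 Å (0.07). Where, on that stretch, does the transition state lie? The transition state lies at 54% of the stretch of the path in which the bonds change. How high does that saddle point stand? The calculation gives a barrier of 16.4 kcal/mol in electronic energy above the complex of the two partners at B3LYP-D3(BJ)/def2-SVP in the gas phase. Beside it stands a barrier of 19.5 kcal/mol in electronic energy above the complex of the two partners at ωB97M-V/def2-TZVP//B3LYP-D3(BJ)/def2-SVP in the gas phase. How far have the bond changes come there? Judged by how far the bond changes have come at the transition state, 41% on average (under 40% early, over 60% late), the transition state is central; the per cent of the stretch says where it lies on the way, which is another measure. At that same saddle point, which of the new bonds has come further, O3-C4 or C1-C7? At the transition state, O3-C4 and C1-C7 are about equally far along.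

One point is thin evidence for a sceptic. Along the path, do C1-C7 and O3-C4 change together, or one after the other? Along the path C1-C7 and O3-C4 change together. The path runs in one stage. Where does each of those two bonds pass the midpoint of its change? C1-C7 reaches half of its change at 60% of the stretch of the path in which the bonds change, and O3-C4 reaches half of its change at 61% of that stretch.

Back to the atoms C1, C7, O3 and C4: how close do they stand on the other side of the transition state? At 97% of the stretch of the path in which the bonds change, the electronic energy at B3LYP-D3(BJ)/def2-SVP in the gas phase is 9.1 kcal/mol below the complex of the two partners, with C1-C7 at 1.64 Å (bond order 0.90), O3-C4 at 1.55 Å (0.85). From the point at 97% of that stretch the energy has 7.2 kcal/mol yet to fall to the minimum at the product end of the path. The calculation finds a reaction energy that comes to -16.3 kcal/mol in electronic energy between the minima at the two ends of the path at B3LYP-D3(BJ)/def2-SVP in the gas phase.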